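`COC(=O)c1ccc([C:8](=O)[O:2]/[CH:9]=[N:7]/C)cc1>>COC(=O)c1ccc([C:8](=O)[N:7](C)[CH:9]=[O:2])cc1`

`C/[N:7]=[CH:9]/[O:2][CH:8]=O>>C[N:7]([CH:9]=[O:2])[CH:8]=O`

The pair shown is made of two reactions of a single class: each time, from left to right as drawn, a Mumm rearrangement.

One change separates the two structures: C8 bears a 4-(methoxycarbonyl)phenyl group in the 4-(methoxycarbonyl)phenyl member and a hydrogen atom in the hydrogen member. Left-hand side first, for my own later reference. Each member starts as one molecule with an open-chain reacting unit: C8 is a carbonyl carbon joined through O2 to C9, C9 holds one hydrogen and a double bond to N7, and N7 carries a methyl group. Right-hand side: again one molecule, with N7 bonded to three carbons, namely the methyl carbon, C8 and C9, and with C9 a carbonyl carbon whose oxygen is O2.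

One list of bond changes serves both members. N7-C8 is a new bond on the right-hand side. O2-C8 is lost. C9-N7 drops to a single bond. C9-O2 rises to a double bond.

Now the place of the changed group: it stands directly on C8 on both sides, so it sits on an atom whose bonds change. Its neighbour across C8 is O2 on the left-hand side and N7 on the right-hand side. In the 4-(methoxycarbonyl)phenyl member, C8 is bonded to a carbon of a benzene ring, and the methoxycarbonyl group stands on the ring carbon opposite that one, away from all the labelled atoms.

For both members the reaction energy is taken between the reactant and the product, each at its lowest located minimum, right-hand side less left-hand side; in the solvent model no structure is relaxed again: reactants and products stand as optimised in the gas phase; a difference of 1.0 kcal/mol or less is too close to call; above that, the lower reaction energy is the more negative or less positive one; only the medium changes; the reaction energies stay electronic and at B3LYP-D3(BJ)/def2-SVP.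

In the gas phase the 4-(methoxycarbonyl)phenyl member shows a reaction energy of -19.5 kcal/mol, the hydrogen member one of -23.0 kcal/mol, so that the hydrogen member lies 3.5 kcal/mol lower.

The 4-(methoxycarbonyl)phenyl member has a reaction energy of -20.1 kcal/mol in a conductor-like polarizable continuum model of toluene, the hydrogen member one of -24.0 kcal/mol: a difference of 3.9 kcal/mol, and the hydrogen member lies lower.

Subtracting the 4-(methoxycarbonyl)phenyl member's reaction energy from the hydrogen member's gives the energy of a formal exchange: the hydrogen member's reaction forwards, the 4-(methoxycarbonyl)phenyl member's backwards.

The shifts from the gas phase to the conductor-like model of toluene are -0.6 kcal/mol (the 4-(methoxycarbonyl)phenyl member) and -1.0 kcal/mol (the hydrogen member); that takes the difference from -3.5 kcal/mol to -3.9 kcal/mol: a change of 0.4 kcal/mol.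

In this class, where 141 pairs of 117 reactions are counted, a pair's difference changes by a median of 0.3 kcal/mol, against 0.5 kcal/mol for a reaction energy alone, both as sizes; in eight pairs out of ten the change is 0.6 kcal/mol or less; a lower member is named in the gas phase in 100 pairs; in the conductor-like model of toluene that member stays lower in 97, gives way in none, and the call is too close in 3; this pair is one of the pairs counted for the class.

In the case of one more pair from this class, estimate the difference in the conductor-like model of toluene by the one in the gas phase; eight times out of ten the two lie within 0.6 kcal/mol; in 97 of the 100 ranked pairs the lower member stays the same; for a single reaction energy the median shift is 0.5 kcal/mol: above a difference's 0.3 kcal/mol, yet under twice that; the 0.6 kcal/mol reflects how the differences scatter, not how accurate the continuum model is.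

The rule, applied to this pair, misses by 0.4 kcal/mol, within the 0.6 kcal/mol allowed; the ranking is the same both times: the hydrogen member lies lower in the gas phase and in the conductor-like model of toluene.

How often such an estimate holds was counted on some computed cases of the class; for further cases it may hold less often.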